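On seeing `C=C(C)[C:2](=O)[C:5](=[O:1])[NH:4]N` set beside `C=C(C)[C:2](=O)[NH:4]N` and `[C-:5]#[O+:1]`, the forecaster pictured carbon monoxide being pushed out in one motion. The drawn structures say what has to happen. N4, the hydrazide nitrogen, is bonded to the carbonyl carbon C5, and C5 is bonded to the ketone carbon C2, which carries the isopropenyl group. In the product N4 is attached to C2, and C5 has gone off with its oxygen O1. The changes are these: N4-C2 forms, C5-C2 breaks, and N4-C5 breaks. With labels the step reads `C=C(C)[C:2](=O)[C:5](=[O:1])[NH:4]N>>[O+:1]#[C-:5].C=C(C)[C:2](=O)[NH:4]N`.

The forecaster pictured N4 bridging C2 and C5 while it shifts from one carbon to its neighbour. It reasoned that such a shift should be costly, since the nitrogen would have to give up part of its amide-type conjugation with the C5 carbonyl while attacking the C2 carbonyl. It thought that the triple bond of the departing carbon monoxide would develop only towards the end and would pay little back on the way up. The forecaster argued that the nitrogen lone pair should help by starting to bond to C2 as a nucleophile, and that C2 would stay reasonably open to attack. The forecaster concluded that nothing in the molecule would give a strong push, so it expected a hard climb, eased a little by the lone pair.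

For the geometry, the forecaster assumed that a bridging nitrogen would sit closer to the carbon it is leaving than to the carbon it is reaching. The new bond to C2 was expected to be still long, and the old bond to C5 was expected to be stretched only somewhat. The forecaster judged that the bond changes would be roughly midway at the saddle point, and it guessed a central transition state.

Now to the optimised structures, beginning with the three-membered ring of N4, C2 and C5 at the saddle point; O1 stands outside that ring. The nitrogen starts with N4-C5 at 1.35 Å at the reactant end of the path and ends with N4-C2 at 1.37 Å at the product end of the path. In between, the new bond is found as N4-C2 at 1.67 Å at the transition state. The forecast of 1.85 Å for N4-C2 was 0.18 Å too long. The old bond from nitrogen to the departing carbon appears as N4-C5 at 1.82 Å. On that distance, the forecast of 1.65 Å for N4-C5 was 0.17 Å too short. The third side of the ring goes from C5-C2 at 1.55 Å at the reactant end of the path to C5-C2 at 1.60 Å at the transition state.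

How far has each bond come? A word on definitions: charges are IAO charges and bond orders are Wiberg bond orders in the IAO basis, at B3LYP-D3(BJ)/def2-SVP. By that count, N4-C2 has covered 52% of the way to its product bond order at the transition state, and N4-C5 has covered 60% of the way to its product bond order. For the carbon-carbon side of the ring, C5-C2 has covered 17% of the way to its product bond order. Over the ring as a whole, the three forming and breaking bonds have made 43% of their change in bond order on average. As to where the saddle point lies along the path, the blind forecast that the transition state would be central holds: the transition state is central.

What remains is the height of the climb. For the energies, the level is ωB97M-V/def2-TZVP//B3LYP-D3(BJ)/def2-SVP in the gas phase and the energies are given in electronic energy, unless something else is named; a barrier is counted from the minimum at the reactant end of the path. The two ends of the path are separated by a -0.2 kcal/mol reaction energy in electronic energy between the minima at the two ends of the path at ωB97M-V/def2-TZVP//B3LYP-D3(BJ)/def2-SVP in the gas phase. The simplest of the three methods yields a 64.4 kcal/mol barrier in electronic energy above the minimum at the reactant end of the path at B3LYP-D3(BJ)/def2-SVP in the gas phase. The reference method arrives at a 62.7 kcal/mol barrier in electronic energy above the minimum at the reactant end of the path at ωB97M-V/def2-TZVP//B3LYP-D3(BJ)/def2-SVP in the gas phase. The blind forecast of 57.0 kcal/mol for the barrier in electronic energy above the minimum at the reactant end of the path at ωB97M-V/def2-TZVP//B3LYP-D3(BJ)/def2-SVP in the gas phase was 5.7 kcal/mol too low.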